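What can be trusted before any calculation? Only the drawings, so those come first. The diene `C[C:5]1=[CH:2]C[CH:8]=[CH:9]1` is a ring of five carbons. Its methyl group sits on C5, and C5 stands next to the diene end C2. The other diene end, C8, carries a hydrogen and has C9 and the ring methylene as neighbours. The partner `c1coc([CH:4]=[O:1])n1` is an aldehyde: O1 is its carbonyl oxygen, and its carbonyl carbon C4 bears an oxazole ring directly.

Two pairings of the ends are possible. In `C[C:5]1=[CH:2]C[CH:8]=[CH:9]1.c1coc([CH:4]=[O:1])n1>>C[C:5]1=[CH:9][C@@H:8]2C[C@H:2]1[O:1][C@H:4]2c1ncco1`, C8-C4 and C2-O1 form, and the paths with this pairing carry the name para. In `C[C:5]1=[CH:2]C[CH:8]=[CH:9]1.c1coc([CH:4]=[O:1])n1>>C[C:5]1=[CH:9][C@H:8]2C[C@@H:2]1[C@@H:4](c1ncco1)[O:1]2`, C2-C4 and C8-O1 form, and these paths carry the name meta. Each pairing comes in an exo and an endo form, which gives four paths from the same two molecules. In all four, C4-O1, C2-C5 and C8-C9 drop to single bonds, C5-C9 rises to a double bond, and the reacting atoms form a ring of six atoms at the transition state.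

Three things have to be known. How far apart are the reacting atoms at each saddle point? How far have the new bonds come? How high is each barrier?

One convention is needed for the second question: bond orders are Wiberg bond orders in the IAO basis, at B3LYP-D3(BJ)/def2-SVP. Begin with one para path, where the optimised structure has 2.04 Å for C8-C4 and 1.98 Å for C2-O1 at the transition state of the exo para path, with a synchronicity of 0.94 at the transition state of the exo para path. How far have its bonds come? On average the two forming bonds stand at 47% of their change in bond order at the transition state of the exo para path.

The same questions go to the other para path. It has 2.02 Å for C8-C4 and 1.98 Å for C2-O1 at the transition state of the endo para path, with a synchronicity of 0.92 at the transition state of the endo para path. Here on average the two forming bonds stand at 47% of their change in bond order at the transition state of the endo para path.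

Now the meta pairing, where the labels change places. One of its paths has 1.99 Å for C2-C4 and 2.03 Å for C8-O1 at the transition state of the endo meta path, with a synchronicity of 0.86 at the transition state of the endo meta path. For this structure, on average the two forming bonds stand at 47% of their change in bond order at the transition state of the endo meta path.

The remaining path has 1.99 Å for C2-C4 and 2.04 Å for C8-O1 at the transition state of the exo meta path, with a synchronicity of 0.87 at the transition state of the exo meta path. In this case on average the two forming bonds stand at 46% of their change in bond order at the transition state of the exo meta path.

Geometry alone leaves the third question open, and energies have to answer it. They come with one convention: unless something else is named, barriers are counted from the separated molecules and given in electronic energy, in the gas phase, at ωB97M-V/def2-TZVP//B3LYP-D3(BJ)/def2-SVP. All four paths start from a common zero, and in rising order of the barrier in electronic energy above the separated molecules at ωB97M-V/def2-TZVP//B3LYP-D3(BJ)/def2-SVP in the gas phase: the endo meta path, 14.2 kcal/mol; the endo para path, 16.4 kcal/mol, and the exo meta path, 16.7 kcal/mol, about the same; the exo para path, 18.3 kcal/mol.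

What does that say of the two pairings? Set the two endo paths side by side: the endo meta path is favoured over the endo para path, of the paths computed. The gap between them is plain: the barrier in electronic energy above the separated molecules at ωB97M-V/def2-TZVP//B3LYP-D3(BJ)/def2-SVP in the gas phase of the endo para path lies 2.2 kcal/mol above that of the endo meta path.

What about the exo and endo forms of one pairing? For the meta pairing, the barrier in electronic energy above the separated molecules at ωB97M-V/def2-TZVP//B3LYP-D3(BJ)/def2-SVP in the gas phase of the exo meta path lies 2.5 kcal/mol above that of the endo meta path. Across the para and meta extremes of the name, the barrier in electronic energy above the separated molecules at ωB97M-V/def2-TZVP//B3LYP-D3(BJ)/def2-SVP in the gas phase of the endo meta path lies 4.1 kcal/mol below that of the exo para path.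

Where on the path do the saddle points stand? In the calculation, the transition state is central in all four paths.

And the products, taken from the same separated molecules? In rising order of the reaction energy in electronic energy between the separate, relaxed molecules of the two sides at ωB97M-V/def2-TZVP//B3LYP-D3(BJ)/def2-SVP in the gas phase: the endo meta path, -14.6 kcal/mol, and the exo meta path, -14.1 kcal/mol, and the endo para path, -13.9 kcal/mol, and the exo para path, -13.9 kcal/mol, about the same.

One check remains on the endo pair, at the level used for the geometries: the endo meta structure comes to a barrier of 12.0 kcal/mol in electronic energy above the separated molecules at B3LYP-D3(BJ)/def2-SVP in the gas phase on the endo meta path, beside a barrier of 13.6 kcal/mol in electronic energy above the separated molecules at B3LYP-D3(BJ)/def2-SVP in the gas phase on the endo para path.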